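`C12c3c4c([C:4]2=[C:7](C(C=1c1ccccc1)=O)[C:5]([N:2]([CH3:3])[CH2:6]C#C)=[O:1])cccc4ccc3`

Around the amide bond C5-N2 stand its neighbours: on N2 a methyl group, C3, and a methylene, C6, that carries a terminal alkyne; on C5 the carbonyl oxygen O1 and C7, a ring carbon. The molecule is `C12c3c4c([C:4]2=[C:7](C(C=1c1ccccc1)=O)[C:5]([N:2]([CH3:3])[CH2:6]C#C)=[O:1])cccc4ccc3`. C7 belongs to a cyclopentadienone ring. A ketone carbon sits beside C7 in that ring, a phenyl group lies further round, and C4, the double-bond partner of C7, leads into an acenaphthylene frame. No bond forms or breaks: this is a rotation around the carbon-nitrogen bond of a tertiary amide. The methyl and methylene arms swing about the axis while O1 and C7 stay on C5. Both energies and geometries come from a neural network potential named OrbMol v2. The drawing leaves several questions open. Do the arms pass O1 or C7 on the way over? Does N2 keep its shape at the top, and does the bond stretch there? Does the large ring system on C7 stay still during the turn? How much energy does the passage cost, and is the end level with the start?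

The arms come first. C6 and C3 trade places: C6 is on the side of O1 at the outset, C3 at the finish. At the top C6 and C3 straddle the carbonyl plane and lean toward O1. The torsion O1-C5-N2-C6 reads 62° at the top, against about 5° at the outset and about 160° at the finish. At the top the torsion angle O1-C5-N2-C3 comes to -68°; it is about -165° at the outset and about -5° at the finish. The axis and its nitrogen come next. C5-N2 is 1.36 Å at the outset, 1.43 Å at the top and 1.36 Å at the finish. At the outset the angle sum at N2 is 359°, at the top about 340°, at the finish 358°. On the carbonyl side, C5-O1 comes to 1.21 Å at the top, against 1.22 Å at the outset and 1.22 Å at the finish. OrbMol v2 mimics ωB97M-V with def2-TZVPD. C5-C7 moves from 1.48 Å through 1.47 Å at the top to 1.48 Å. The group joined through C5-C7 turns as well. At the outset the twist about C5-C7 (zero when flat) is about 35°, at the top about 25°, at the finish about 35°.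

Counting starts at the first minimum, with gas-phase electronic energy. The passage takes a climb of 17.3 kcal/mol to the saddle point. A single initial conformer lies behind the barrier. The end lies at 0.9 kcal/mol against the start, which counts as level. Just one of the two paths over the top was calculated.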